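The question is which bonds change between the labelled atoms of the step `CC(C)O[C:1](=[O:6])[CH2:9][SiH:8](C)C>>CC(C)O[C:1]([O:6][SiH:8](C)C)=[CH2:9]`, and what barrier belongs to it.

The carbonyl carbon C1 has three neighbours as drawn: the double-bonded oxygen O6, the oxygen of an isopropoxy group, and the methylene carbon C9. C9 bears two hydrogens and is joined to the silicon Si8, which bears one hydrogen and two methyl groups. The reactant `CC(C)O[C:1](=[O:6])[CH2:9][SiH:8](C)C` is an isopropyl ester with this dimethylsilyl group on the carbon next to C1. As drawn, from left to right, this step is a 1,3-shift of a silyl group from carbon to oxygen.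

The atoms C9, C1 and O6 form a chain of three, with C1 in the middle, and Si8 is bound to C9 at one end of that chain. Reactant and product are isomers, and both are neutral as drawn, with no formal charge on any atom. Four bonds change. Si8-C9 breaks, and Si8-O6 forms as a new bond. C9-C1 rises to a double bond, and C1-O6 drops to a single bond. What is new in the product `[CH2:9]=[C:1](OC(C)C)[O:6][SiH:8](C)C` is a methylene end at C9, a carbon C1 bearing two singly bound oxygens, and a silicon bound to oxygen in place of carbon. The hydrogen and the two methyl groups on Si8 stay where they are, as do the two hydrogens on C9 and the isopropoxy group on C1.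

On geometries from B3LYP-D3(BJ)/def2-SVP throughout: electronic energies in the gas phase, with barriers from the reactant at its lowest located minimum. At M06-2X/def2-TZVP this step's barrier is 34.8 kcal/mol, at ωB97M-V/def2-TZVP 34.1 kcal/mol: a move by -0.7 kcal/mol. Its class, 83 steps computed alike, has a median of -0.6 kcal/mol for that change, with eight of ten from -0.9 kcal/mol to -0.4 kcal/mol: this step lies inside that span. Add the class's median to a barrier at M06-2X/def2-TZVP: in eight of ten or more of these steps the sum lay within 0.3 kcal/mol of the barrier at ωB97M-V/def2-TZVP; on a next step of the class allow for as much. For this step the sum is 34.2 kcal/mol and the barrier at ωB97M-V/def2-TZVP 34.1 kcal/mol: 0.1 kcal/mol apart, within the allowance; taken as it is, the barrier at M06-2X/def2-TZVP misses that at ωB97M-V/def2-TZVP by 0.7 kcal/mol; this step is one of the 83 steps counted.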